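Student: In this step, which groups stand at the reacting atoms, and what becomes of the two molecules on the left?

Tutor: Take the drawing as your starting point: `C/[N+:3]([O-:8])=[CH:2]/c1ccc(F)cc1.C[C:6]#[CH:7]>>C[N:3]1[O:8][C:6](C)=[CH:7][C@H:2]1c1ccc(F)cc1`. The step drawn here, read from left to right, is a 1,3-dipolar cycloaddition of a nitrone to an alkyne.

The nitrone on the left has a para-fluorophenyl group on C2 and a methyl group on N3, and a double bond joins those two atoms. N3 carries a formal positive charge, and O8 carries a formal negative charge. The alkyne is a three-carbon molecule: C6 bears a methyl group, C7 bears a hydrogen, and a triple bond joins them. The two ends of the alkyne are therefore different, and the drawing assigns each end its partner.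

On the right stands a single molecule, a ring of five atoms, which run N3, O8, C6, C7 and C2 around it. Two bonds form. The new bond C2-C7 joins the aryl-bearing carbon of the nitrone to the hydrogen-bearing end of the alkyne, and the new bond O8-C6 joins the oxygen to the methyl-bearing end. C2-N3 drops to a single bond, and C7-C6 drops to a double bond inside the ring. No atom pair on the left is separated. N3 and O8 carry no formal charge on the right, and C2 is drawn there as a stereocentre of one defined configuration.

Geometries, harmonic frequencies and energies are all computed at B3LYP-D3(BJ)/def2-SVP in the gas phase; each reaction energy is the difference between the separate, relaxed molecules of the two sides: what the product side has, less what the reactant side has; the class is one in which two molecules become one; each species counts as an ideal gas at 1 atm, 298.15 K. The correction of this step is +15.1 kcal/mol: its reaction energy is -44.2 kcal/mol in electronic energy and -29.1 kcal/mol in free energy. By itself the entropy term is +12.5 kcal/mol: of two molecules' translation and rotation only one molecule's is left in the product; the rest of the correction, +2.6 kcal/mol, is zero-point energy and thermal enthalpy. For the 22,021 computed steps of whatever class in which two molecules become one, the largest with 28 non-hydrogen atoms, +18.1 kcal/mol is the median correction, and from +16.1 kcal/mol to +19.7 kcal/mol lie four in five; without a class to go by, the estimate is the electronic reaction energy plus 18.1 kcal/mol, give or take 2.0 kcal/mol. That margin comes from the classes counted, most of them cycloadditions, and does not hold for every class: many steps that join two molecules add only about 15 kcal/mol. +16.9 kcal/mol is the median correction of 422 counted steps of this one class; four in five of them lie from +15.4 kcal/mol to +18.3 kcal/mol; the step told here stands under that range. The finer rule puts the reaction energy in free energy of a further step of the class at its electronic reaction energy plus 16.9 kcal/mol, margin 1.5 kcal/mol, as far as that range reaches from the median; both margins are on the correction between the two kinds of energy, neither on the level's own error. The coarser rule, worked on this step, gives -26.1 kcal/mol where the calculation has -29.1 kcal/mol: 3.0 kcal/mol apart, outside the coarser rule's margin of 2.0 kcal/mol. The class's rule yields -44.2 kcal/mol plus 16.9 kcal/mol, that is -27.3 kcal/mol, and leaves 1.8 kcal/mol to the computed -29.1 kcal/mol: outside the class's margin of 1.5 kcal/mol; of the two the class's rule lands nearer.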